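`C1CC(C(C2CCC2)[S@@H+:4][SiH2-:5])C1`

How high is the barrier of the step drawn below, and which number does the word barrier stand for? S4 carries H4 and Si5, and its remaining neighbour is a carbon atom with two ring substituents. Each of those rings has four carbon atoms. Si5 also carries two other hydrogens and the formal negative charge, while S4 carries the formal positive charge. The reaction as drawn is `C1CC(C(C2CCC2)[S@@H+:4][SiH2-:5])C1>>C1CC(C(C2CCC2)[S:4][SiH3:5])C1`. Si5-H4 forms and S4-H4 breaks, and both formal charges are gone in the product.

As drawn, from left to right, this step is a shift of a hydrogen from sulfur to silicon in the Lewis adduct of a silylene with a single thiol molecule, the second half of the insertion into the S-H bond, computed in the gas phase.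

How high does the saddle point stand above the reactant? How far does that number move with the kind of energy, and how far with the level of theory?

Unless something else is named, barriers are counted from the reactant at its lowest located minimum and given in electronic energy, in the gas phase, at ωB97M-V/def2-TZVP//B3LYP-D3(BJ)/def2-SVP. The calculation gives a 19.6 kcal/mol barrier in electronic energy above the reactant at its lowest located minimum at ωB97M-V/def2-TZVP//B3LYP-D3(BJ)/def2-SVP in the gas phase. With the zero-point term the step has a 17.4 kcal/mol barrier in electronic energy with zero-point energy above the reactant at its lowest located minimum at ωB97M-V/def2-TZVP//B3LYP-D3(BJ)/def2-SVP in the gas phase. The next kind of energy brings a 17.2 kcal/mol barrier in enthalpy above the reactant at its lowest located minimum at ωB97M-V/def2-TZVP//B3LYP-D3(BJ)/def2-SVP in the gas phase. Passing to free energy, the saddle point comes with a 17.9 kcal/mol barrier in free energy (harmonic, 1 atm) above the reactant at its lowest located minimum at ωB97M-V/def2-TZVP//B3LYP-D3(BJ)/def2-SVP in the gas phase. The treatment of the low modes then gives a 17.7 kcal/mol barrier in free energy (low modes after Grimme, 1 atm) above the reactant at its lowest located minimum at ωB97M-V/def2-TZVP//B3LYP-D3(BJ)/def2-SVP in the gas phase.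

The standard state of a free energy is the reference concentration or pressure of each species to which that free energy is referred. Taken to the other standard state, the harmonic treatment gives a 17.9 kcal/mol barrier in free energy (harmonic, 1 M) above the reactant at its lowest located minimum at ωB97M-V/def2-TZVP//B3LYP-D3(BJ)/def2-SVP in the gas phase. The low-mode treatment there gives a 17.7 kcal/mol barrier in free energy (low modes after Grimme, 1 M) above the reactant at its lowest located minimum at ωB97M-V/def2-TZVP//B3LYP-D3(BJ)/def2-SVP in the gas phase.

Now the level of theory, on unchanged geometries. With the saddle point and the minima on both sides kept as optimised at B3LYP-D3(BJ)/def2-SVP, the barrier in electronic energy above the reactant at its lowest located minimum in the gas phase comes to 16.1 kcal/mol at B3LYP-D3(BJ)/def2-SVP, 17.3 kcal/mol at B3LYP-D3(BJ)/def2-TZVP, 15.2 kcal/mol at PBE0-D3(BJ)/def2-SVP, 16.4 kcal/mol at PBE0-D3(BJ)/def2-TZVP and 19.6 kcal/mol at ωB97M-V/def2-TZVP. Taken one at a time, set against B3LYP-D3(BJ)/def2-SVP, B3LYP-D3(BJ)/def2-TZVP//B3LYP-D3(BJ)/def2-SVP raises the barrier, counted from the reactant at its lowest located minimum, by 1.2 kcal/mol; both barriers are in electronic energy in the gas phase. Next, set against B3LYP-D3(BJ)/def2-SVP, PBE0-D3(BJ)/def2-SVP//B3LYP-D3(BJ)/def2-SVP moves the barrier, counted from the reactant at its lowest located minimum, by 0.9 kcal/mol: the two values count as about the same; both barriers are in electronic energy in the gas phase. Last, set against B3LYP-D3(BJ)/def2-SVP, PBE0-D3(BJ)/def2-TZVP//B3LYP-D3(BJ)/def2-SVP moves the barrier, counted from the reactant at its lowest located minimum, by 0.3 kcal/mol: the two values count as about the same; both barriers are in electronic energy in the gas phase.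

The step ends at `[SiH3:5][S:4]C(C1CCC1)C1CCC1`, where the former H4 sits on Si5. The path has a -43.4 kcal/mol reaction energy in electronic energy between the minima at the two ends of the path at B3LYP-D3(BJ)/def2-SVP in the gas phase. It also has a -44.6 kcal/mol reaction energy in electronic energy between the minima at the two ends of the path at ωB97M-V/def2-TZVP//B3LYP-D3(BJ)/def2-SVP in the gas phase.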